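Start with what sits on the reacting atoms in `CC(=O)OCC[C:5]#[CH:4].C[S:9][OH:2]>>CC(=O)OCC[C:5](=[CH2:4])[S@:9](C)=[O:2]`. C4 is the terminal carbon of the alkyne and carries one hydrogen. C5 carries the two-carbon chain that ends at the oxygen of the acetate ester group. On the other partner, S9 carries a methyl group and O2, and O2 carries H2. Reading across the arrow: two bonds form, C4-H2 and C5-S9, and O2-H2 breaks. C4-C5 is drawn triple on the left and double on the right, S9-O2 goes from single to double, and C4 ends up as a methylene end. The step drawn here, read from left to right, is a syn addition of a sulfenic acid to an alkyne over five centres, giving the vinyl sulfoxide.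

Note to self on the setup: the saddle point and the minima on both sides were optimised at B3LYP-D3(BJ)/def2-SVP, and every other level below is a single point on those geometries. Questions to keep open: how high is the barrier at the geometry's own level, what is the reaction energy, and how large is the shift at each other level?

Energies are given in electronic energy at B3LYP-D3(BJ)/def2-SVP in the gas phase and a barrier is counted from the separated molecules, unless something else is named. The climb to the saddle point comes out as a barrier of 7.0 kcal/mol in electronic energy above the separated molecules at B3LYP-D3(BJ)/def2-SVP in the gas phase. For the whole step, the calculation has a reaction energy that comes to -27.9 kcal/mol in electronic energy between the separate, relaxed molecules of the two sides at B3LYP-D3(BJ)/def2-SVP in the gas phase.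

Now keep the functional and change the basis set. That single point returns a barrier of 7.2 kcal/mol in electronic energy above the separated molecules at B3LYP-D3(BJ)/6-31G(d)//B3LYP-D3(BJ)/def2-SVP in the gas phase. For the whole step it has a reaction energy that comes to -32.5 kcal/mol in electronic energy between the separate, relaxed molecules of the two sides at B3LYP-D3(BJ)/6-31G(d)//B3LYP-D3(BJ)/def2-SVP in the gas phase. Against the geometry's own level, going from B3LYP-D3(BJ)/def2-SVP to B3LYP-D3(BJ)/6-31G(d)//B3LYP-D3(BJ)/def2-SVP, in electronic energy in the gas phase, moves the barrier, counted from the separated molecules, by 0.2 kcal/mol: the two values count as about the same.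

Next come two levels that differ from the geometry's own level in functional and in basis set, and they share one basis set with each other. One of them yields a barrier of 5.1 kcal/mol in electronic energy above the separated molecules at PBE0-D3(BJ)/def2-TZVP//B3LYP-D3(BJ)/def2-SVP in the gas phase. Its value for the whole step is a reaction energy that comes to -38.0 kcal/mol in electronic energy between the separate, relaxed molecules of the two sides at PBE0-D3(BJ)/def2-TZVP//B3LYP-D3(BJ)/def2-SVP in the gas phase. As a shift, going from B3LYP-D3(BJ)/def2-SVP to PBE0-D3(BJ)/def2-TZVP//B3LYP-D3(BJ)/def2-SVP, in electronic energy in the gas phase, lowers the barrier, counted from the separated molecules, by 1.9 kcal/mol.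

The other one yields a barrier of 13.4 kcal/mol in electronic energy above the separated molecules at M06-2X/def2-TZVP//B3LYP-D3(BJ)/def2-SVP in the gas phase. Across the whole step it has a reaction energy that comes to -28.8 kcal/mol in electronic energy between the separate, relaxed molecules of the two sides at M06-2X/def2-TZVP//B3LYP-D3(BJ)/def2-SVP in the gas phase. Here the shift reads like this in full: going from B3LYP-D3(BJ)/def2-SVP to M06-2X/def2-TZVP//B3LYP-D3(BJ)/def2-SVP, in electronic energy in the gas phase, raises the barrier, counted from the separated molecules, by 6.4 kcal/mol.

Last, a level that keeps the basis set of the geometry's own level and changes the functional. This single point returns a barrier of 11.9 kcal/mol in electronic energy above the separated molecules at ωB97X-D/def2-SVP//B3LYP-D3(BJ)/def2-SVP in the gas phase. For the whole step it has a reaction energy that comes to -26.5 kcal/mol in electronic energy between the separate, relaxed molecules of the two sides at ωB97X-D/def2-SVP//B3LYP-D3(BJ)/def2-SVP in the gas phase. Going from B3LYP-D3(BJ)/def2-SVP to ωB97X-D/def2-SVP//B3LYP-D3(BJ)/def2-SVP, in electronic energy in the gas phase, raises the barrier, counted from the separated molecules, by 4.9 kcal/mol.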